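`FC(F)(F)/[CH:8]=[CH:6]/[CH:7]=[CH2:4].O=C1C=C(Br)C(=O)[CH:3]=[CH:2]1`

A trifluoromethyl group sits on C8, one terminus of the four-carbon chain of the diene `FC(F)(F)/[CH:8]=[CH:6]/[CH:7]=[CH2:4]`; the other terminus, C4, is a methylene end, and C6 and C7 between them each bear one hydrogen. In the quinone `O=C1C=C(Br)C(=O)[CH:3]=[CH:2]1`, C2 and C3 are joined by a carbon-carbon double bond, each carries one hydrogen, and each is attached to a ring carbonyl carbon. A bromine atom stands on the other ring double bond, on the carbon next to the carbonyl group attached to C3; that carbon is not one of the reacting atoms. The whole reaction is drawn as `FC(F)(F)/[CH:8]=[CH:6]/[CH:7]=[CH2:4].O=C1C=C(Br)C(=O)[CH:3]=[CH:2]1>>O=C1C=C(Br)C(=O)[C@@H:3]2[CH2:4][CH:7]=[CH:6][C@@H:8](C(F)(F)F)[C@H:2]12`. As drawn, from left to right, this step is a Diels-Alder reaction.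

Between the two molecules, C4-C3 forms and C8-C2 forms, giving two new carbon-carbon single bonds. Within the diene, C4-C7 drops to a single bond, C6-C8 drops to a single bond, and C7-C6 rises to a double bond. In the quinone, C3-C2 drops to a single bond. The product is `O=C1C=C(Br)C(=O)[C@@H:3]2[CH2:4][CH:7]=[CH:6][C@@H:8](C(F)(F)F)[C@H:2]12`. New in it is a six-membered carbocycle fused to the quinone ring at C2 and C3, with its one double bond between C7 and C6. C4 is now a ring methylene group bonded to C3. C8 bears the trifluoromethyl group, one hydrogen and the new bond to C2. C2, C3 and C8 are all drawn as stereocentres, while the bromine-bearing double bond and both carbonyl groups stand as they did in the quinone.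

The geometries come from B3LYP-D3(BJ)/def2-SVP; the barriers, electronic energies in the gas phase, count from the separated molecules. The transition state computed for this step is the exo one. 19.1 kcal/mol at M06-2X/def2-TZVP, 19.5 kcal/mol at ωB97M-V/def2-TZVP: this step's barrier moves by +0.4 kcal/mol between the two. The class's own record, 3,831 steps computed alike: a median move of +0.7 kcal/mol, eight of ten from -0.2 kcal/mol to +1.2 kcal/mol: this step lies inside that span. In eight of ten or more of these steps the class's median, added to the barrier at M06-2X/def2-TZVP, gave the barrier at ωB97M-V/def2-TZVP to within 0.9 kcal/mol: on a next step of the class computed alike allow for that much. On this step itself 19.1 kcal/mol with the median added gives 19.8 kcal/mol, 0.3 kcal/mol from the 19.5 kcal/mol at ωB97M-V/def2-TZVP: within that allowance.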